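Exam question: how high is the barrier of this step, and how far does that number differ from one level of theory to another on one set of structures?

The step as drawn is `Fc1cc(F)cc(-c2cccc[c:2]2[N+:4]#[C-:5])c1>>Fc1cc(F)cc(-c2cccc[c:2]2[C:5]#[N:4])c1`. On the left, C2 is a carbon of a benzene ring and carries N4, which bears a formal positive charge and is triple-bonded to the terminal C5, which bears a formal negative charge. The ring carbon next to C2 carries a second benzene ring, and that ring has two fluorine atoms. On the right, C2 carries C5, N4 is the terminal atom, and the formal charges are gone. C2-N4 breaks and C2-C5 forms, while N4 and C5 stay joined by a triple bond. The step drawn here, read from left to right, is a rearrangement of an isocyanide to a nitrile.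

The saddle point and the minima on both sides were optimised at B3LYP-D3(BJ)/def2-SVP in the gas phase; every other level is a single point on those structures. How high is the barrier at the level of the optimisation? What does each single point give, and how far does it stand from that value?

Barriers are counted from the reactant at its lowest located minimum; unless something else is named they are given in electronic energy, in the gas phase, at B3LYP-D3(BJ)/def2-SVP. The optimisation itself yields a barrier in electronic energy above the reactant at its lowest located minimum at B3LYP-D3(BJ)/def2-SVP in the gas phase that comes to 42.1 kcal/mol. The same structures now go through the other levels, one functional after another. A single point with a second basis set brings a barrier in electronic energy above the reactant at its lowest located minimum at B3LYP-D3(BJ)/def2-TZVP//B3LYP-D3(BJ)/def2-SVP in the gas phase that comes to 39.6 kcal/mol. A second functional on the original basis set brings a barrier in electronic energy above the reactant at its lowest located minimum at PBE0-D3(BJ)/def2-SVP//B3LYP-D3(BJ)/def2-SVP in the gas phase that comes to 41.1 kcal/mol. The next pair of single points shares one functional and differs in basis set. One of the pair gives a barrier in electronic energy above the reactant at its lowest located minimum at M06-2X/6-31G(d)//B3LYP-D3(BJ)/def2-SVP in the gas phase that comes to 38.3 kcal/mol. The other gives a barrier in electronic energy above the reactant at its lowest located minimum at M06-2X/6-311+G(d,p)//B3LYP-D3(BJ)/def2-SVP in the gas phase that comes to 37.4 kcal/mol. The last single point yields a barrier in electronic energy above the reactant at its lowest located minimum at ωB97X-D/def2-TZVP//B3LYP-D3(BJ)/def2-SVP in the gas phase that comes to 39.0 kcal/mol.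

Now the reaction energies, in the same order. The optimisation itself has a -19.4 kcal/mol reaction energy in electronic energy between the separate, relaxed molecules of the two sides at B3LYP-D3(BJ)/def2-SVP in the gas phase. The second basis set has a -21.1 kcal/mol reaction energy in electronic energy between the separate, relaxed molecules of the two sides at B3LYP-D3(BJ)/def2-TZVP//B3LYP-D3(BJ)/def2-SVP in the gas phase. The second functional has a -20.0 kcal/mol reaction energy in electronic energy between the separate, relaxed molecules of the two sides at PBE0-D3(BJ)/def2-SVP//B3LYP-D3(BJ)/def2-SVP in the gas phase. The pair has a -19.8 kcal/mol reaction energy in electronic energy between the separate, relaxed molecules of the two sides at M06-2X/6-31G(d)//B3LYP-D3(BJ)/def2-SVP in the gas phase and a -19.9 kcal/mol reaction energy in electronic energy between the separate, relaxed molecules of the two sides at M06-2X/6-311+G(d,p)//B3LYP-D3(BJ)/def2-SVP in the gas phase. The last single point has a -20.6 kcal/mol reaction energy in electronic energy between the separate, relaxed molecules of the two sides at ωB97X-D/def2-TZVP//B3LYP-D3(BJ)/def2-SVP in the gas phase.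

How far, then, does each barrier stand from the one at the level of the optimisation? For the second basis set, in electronic energy in the gas phase, the change from B3LYP-D3(BJ)/def2-SVP to B3LYP-D3(BJ)/def2-TZVP//B3LYP-D3(BJ)/def2-SVP lowers the barrier, counted from the reactant at its lowest located minimum, by 2.6 kcal/mol. For the second functional, in electronic energy in the gas phase, the change from B3LYP-D3(BJ)/def2-SVP to PBE0-D3(BJ)/def2-SVP//B3LYP-D3(BJ)/def2-SVP lowers the barrier, counted from the reactant at its lowest located minimum, by 1.1 kcal/mol. Within the pair, in electronic energy in the gas phase, the change from B3LYP-D3(BJ)/def2-SVP to M06-2X/6-31G(d)//B3LYP-D3(BJ)/def2-SVP lowers the barrier, counted from the reactant at its lowest located minimum, by 3.8 kcal/mol, and in electronic energy in the gas phase, the change from B3LYP-D3(BJ)/def2-SVP to M06-2X/6-311+G(d,p)//B3LYP-D3(BJ)/def2-SVP lowers the barrier, counted from the reactant at its lowest located minimum, by 4.7 kcal/mol. For the last single point, in electronic energy in the gas phase, the change from B3LYP-D3(BJ)/def2-SVP to ωB97X-D/def2-TZVP//B3LYP-D3(BJ)/def2-SVP lowers the barrier, counted from the reactant at its lowest located minimum, by 3.1 kcal/mol.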